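In `C[Si](C)(C)O[CH2:9][C:3][N:5](C)C>>C[Si](C)(C)O/[CH:9]=[CH:3]\[N:5](C)C`, which bonds are made and broken, between which atoms, and what sits at the reacting atoms? H9-C3 has to be made and H9-C9 has to be broken. As drawn, from left to right, this step is a 1,2-shift of hydrogen in a singlet carbene. On the left stands the carbene. C3 is its divalent carbon: it is bonded to N5 and to C9, and it carries no hydrogen. N5 bears two methyl groups. C9 is a methylene carbon, with H9 and a second hydrogen on it, and it is bonded to an oxygen whose other partner is a silicon atom with three methyl groups. On the right stands an isomer, an alkene that is at once an enamine and a silyl enol ether. H9 passes from C9 to C3, and C9-C3 rises to a double bond. The partners of C3 in the product are H9, N5 and C9; those of C9 are the oxygen, its remaining hydrogen and C3. Each alkene carbon carries one hydrogen and one group joined through a heteroatom. The drawing places the oxygen and N5 cis across the double bond. By reaction energy is meant the difference between the reactant and the product, each at its lowest located minimum; one set of geometries, optimised at B3LYP-D3(BJ)/def2-SVP, serves both levels; the comparison is of electronic energies in the gas phase. This step's reaction energy reads -33.5 kcal/mol at B3LYP-D3(BJ)/def2-SVP and -32.2 kcal/mol at B3LYP-D3(BJ)/def2-TZVP; that is a shift of +1.3 kcal/mol. In this class, with 117 steps counted, the median shift is +1.5 kcal/mol and eight of ten fall between +0.7 kcal/mol and +2.2 kcal/mol; this step is among those counted and lies inside that span. For a further step in this class, its reaction energy at B3LYP-D3(BJ)/def2-SVP plus 1.5 kcal/mol stands for the one at B3LYP-D3(BJ)/def2-TZVP, allowing 0.8 kcal/mol, that span's farthest reach from its median; that margin is on the change of level alone. On this step: -33.5 kcal/mol plus 1.5 kcal/mol gives -32.0 kcal/mol; at B3LYP-D3(BJ)/def2-TZVP the calculation gives -32.2 kcal/mol, a gap of 0.2 kcal/mol, inside the margin.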